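`FC(F)(F)[C:9]#[N+:4][O-:6].C[C:1]1=[CH:7]CCC1=O>>C[C@@:1]12C(=O)CC[C@@H:7]1[O:6][N:4]=[C:9]2C(F)(F)F`

`FC(F)(F)[C:9]#[N+:4][O-:6].O=C1CC[CH:7]=[C:1]1Br>>O=C1CC[C@H:7]2[O:6][N:4]=[C:9](C(F)(F)F)[C@@:1]12Br`

As drawn, from left to right, either reaction is a 1,3-dipolar cycloaddition of a nitrile oxide to an alkene.

One change separates the two drawings: the group on C1 of the cyclopentenone is a methyl group in the methyl member and a bromine atom in the bromo member. The other partner is the same in both, a nitrile oxide with the chain C9, N4, O6, the trifluoromethyl group on C9, a formal plus on N4 and a formal minus on O6. The ring partner is a five-membered ketone with one alkene, C1-C7. C1 stands directly beside the carbonyl carbon, and C7 carries one hydrogen. Bonds, the same for both members: two bonds form, C9-C1 and O6-C7. C1-C7 drops to a single bond. C9-N4 is drawn triple in the nitrile oxide and double in the product. No bond breaks in the drawing. The varied group stands right on a reacting atom: C1 gains the new bond to C9 and keeps its group. Each product is bicyclic, the carbon ring fused along C1-C7 to a new five-membered ring of C1, C7, O6, N4 and C9. The ketone is untouched, the trifluoromethyl group stays on C9, and C1 becomes a ring-fusion carbon bearing the methyl group or the bromine atom.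

At 1.0 kcal/mol or less a gap counts as too close to call; all barriers here are electronic energies in the gas phase; the geometries come from B3LYP-D3(BJ)/def2-SVP for both levels; either member's barrier starts from the separated molecules. At B3LYP-D3(BJ)/def2-SVP, the methyl member has a barrier of 7.4 kcal/mol and the bromo member one of 8.7 kcal/mol: the methyl member has the lower one, by 1.3 kcal/mol. The barriers at ωB97M-V/def2-TZVP are 12.8 kcal/mol for the methyl member and 13.5 kcal/mol for the bromo member: 0.7 kcal/mol apart, and so too close to call. Going from B3LYP-D3(BJ)/def2-SVP to ωB97M-V/def2-TZVP, the barrier of the methyl member moves by +5.4 kcal/mol, that of the bromo member by +4.8 kcal/mol; the bromo member's barrier less the methyl member's makes a gap of +1.3 kcal/mol before the change and of +0.7 kcal/mol after, a move of 0.6 kcal/mol. With 781 pairs of 884 reactions of this class counted, a single barrier moves by a median of 4.8 kcal/mol, the gap of a pair by a median of 0.3 kcal/mol, signs left aside; eight of ten gaps keep within 0.6 kcal/mol; among the 445 pairs with a called gap at B3LYP-D3(BJ)/def2-SVP the order is the same at ωB97M-V/def2-TZVP for 409, the other way round for none and too close to call for 36; the count holds this pair too. With a further pair of the class in view, the estimate of the gap at ωB97M-V/def2-TZVP is the gap at B3LYP-D3(BJ)/def2-SVP, to within 0.6 kcal/mol in eight cases of ten; the barriers themselves move at least twice as far: 4.8 kcal/mol in the median against 0.3 kcal/mol; these numbers leave aside how near either level comes to the truth. Here the gap moves by 0.6 kcal/mol and so lies within the 0.6 kcal/mol that eight of ten keep; the pair's order, called at B3LYP-D3(BJ)/def2-SVP, comes too close to call at ωB97M-V/def2-TZVP.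

How often such an estimate holds was counted on some computed cases of the class; for further cases it may hold less often.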